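Two bonds have to be made in `O=c1o[cH:6][cH:5][cH:1][cH:2]1.CC[C:8](C(=O)OC)=[CH2:9]>>CC[C@@:8]1(C(=O)OC)[C@H:2]2C(=O)O[C@H:6]([CH:5]=[CH:1]2)[CH2:9]1`: C2-C8 and C6-C9. No bond is drawn as breaking. C2 is the ring carbon next to the ring carbonyl, and C6 is the ring carbon next to the ring oxygen. C8 carries the ethyl and ester groups, and C9 is the methylene end of the alkene. In the ring, C2-C1 drops to a single bond, C5-C6 drops to a single bond, and C1-C5 rises to a double bond. Outside it, C8-C9 drops to a single bond. As drawn, from left to right, this step is a Diels-Alder reaction of a 2-pyrone with an alkene. The transition state is s-cis: the oxygen of the non-reacting carbonyl group on C8 stands on the same side of its bond to C8 as the double bond C8-C9.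

Which number does "the barrier" of this step stand for, and what becomes of it when the kind of energy or the starting point of the count changes? Energies are given in electronic energy at ωB97M-V/def2-TZVP//B3LYP-D3(BJ)/def2-SVP in the gas phase, unless something else is named, and a barrier is counted from the separated molecules. On that footing, the calculation gives the step a 16.6 kcal/mol barrier in electronic energy above the separated molecules at ωB97M-V/def2-TZVP//B3LYP-D3(BJ)/def2-SVP in the gas phase.

What does the vibrational ground state do to this figure? Zero-point energy is the vibrational energy that a molecule keeps even in its lowest quantum state. With this term, the step has a 17.9 kcal/mol barrier in electronic energy with zero-point energy above the separated molecules at ωB97M-V/def2-TZVP//B3LYP-D3(BJ)/def2-SVP in the gas phase.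

What does enthalpy make of the same saddle point? The step now shows a 17.3 kcal/mol barrier in enthalpy above the separated molecules at ωB97M-V/def2-TZVP//B3LYP-D3(BJ)/def2-SVP in the gas phase. Going from electronic energy to enthalpy at B3LYP-D3(BJ)/def2-SVP in the gas phase moves the barrier, counted from the separated molecules, by 0.7 kcal/mol, which counts as about the same.

And free energy? The harmonic treatment places the saddle point at a 32.0 kcal/mol barrier in free energy (harmonic, 1 atm) above the separated molecules at ωB97M-V/def2-TZVP//B3LYP-D3(BJ)/def2-SVP in the gas phase. Going from electronic energy to free energy (harmonic, 1 atm) at B3LYP-D3(BJ)/def2-SVP in the gas phase raises the barrier, counted from the separated molecules, by 15.4 kcal/mol.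

How much hangs on the treatment of the low modes? The treatment after Grimme yields a 32.2 kcal/mol barrier in free energy (low modes after Grimme, 1 atm) above the separated molecules at ωB97M-V/def2-TZVP//B3LYP-D3(BJ)/def2-SVP in the gas phase.

What does the standard state change? Passing to the molar standard state, the harmonic treatment yields a 30.1 kcal/mol barrier in free energy (harmonic, 1 M) above the separated molecules at ωB97M-V/def2-TZVP//B3LYP-D3(BJ)/def2-SVP in the gas phase. The treatment after Grimme, in the same standard state, has a 30.3 kcal/mol barrier in free energy (low modes after Grimme, 1 M) above the separated molecules at ωB97M-V/def2-TZVP//B3LYP-D3(BJ)/def2-SVP in the gas phase.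

From where is the barrier counted? Up to here the zero has been the separated molecules, but the two partners also form a complex, a minimum at the reactant end of the path. Counted from that complex, the step has a 23.0 kcal/mol barrier in electronic energy above the complex of the two partners at ωB97M-V/def2-TZVP//B3LYP-D3(BJ)/def2-SVP in the gas phase. The same zero in harmonic free energy gives a 26.7 kcal/mol barrier in free energy (harmonic, 1 atm) above the complex of the two partners at ωB97M-V/def2-TZVP//B3LYP-D3(BJ)/def2-SVP in the gas phase. The treatment after Grimme, from the complex again, has a 25.3 kcal/mol barrier in free energy (low modes after Grimme, 1 atm) above the complex of the two partners at ωB97M-V/def2-TZVP//B3LYP-D3(BJ)/def2-SVP in the gas phase.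

How far apart do the two zeros lie? Counted from the complex of the two partners the barrier in electronic energy at B3LYP-D3(BJ)/def2-SVP in the gas phase is 8.8 kcal/mol higher than counted from the separated molecules. Keep basis-set superposition in mind: with a double-zeta basis, partners that sit close use each other's basis functions, so the complex and the saddle point both come out a few kcal/mol too low relative to the separated molecules.

Where does the step lead? The step has a reaction energy in electronic energy between the minima at the two ends of the path at ωB97M-V/def2-TZVP//B3LYP-D3(BJ)/def2-SVP in the gas phase that comes to -24.0 kcal/mol. The path shows a reaction energy in electronic energy between the minima at the two ends of the path at B3LYP-D3(BJ)/def2-SVP in the gas phase that comes to -16.1 kcal/mol.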